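At the reactant end two molecules lie side by side with every bond as drawn: `CC[C:5]#[N+:4][O-:2]` and `N#C/[CH:6]=[CH:7]/Cl`. In the one, C5 carries an ethyl group and is triply bonded to N4, which bears the formal positive charge; O2 at the end of the chain bears the negative one. In the other, C6 carries the cyano group and C7 the chlorine, and the two carbons share a double bond.

The product is `CC[C:5]1=[N:4][O:2][C@@H:7](Cl)[C@@H:6]1C#N`. Reading it against the reactants shows what has to happen. C5-C6 forms and O2-C7 forms, so a ring closes through C5, N4, O2, C7 and C6. C5-N4 drops to a double bond, and C6-C7 drops to a single bond. The reacting atoms form a ring of five atoms at the transition state.

Three questions are open. Do these changes come in one sweep or in separate episodes? Where on the way does the top of the energy profile lie? How high is it?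

To follow a bond as it changes, a measure is needed: the bond orders are of Wiberg's kind, in the IAO basis. On the matter of episodes, along the path the bonds change in one stage.

Energies need a convention too, and it is this: barriers are counted from the complex of the two partners; unless something else is named they are given in electronic energy, in the gas phase, at B3LYP-D3(BJ)/def2-SVP.

What do the two gaps between the molecules look like on the climb, and what has the climb cost by then? The place to look is the pair of contacts, carbon to carbon on one side of the ring and oxygen to carbon on the other. In the calculation, 27% into the stretch of the path in which the bonds change, the electronic energy at B3LYP-D3(BJ)/def2-SVP in the gas phase stands at 18.2 kcal/mol above the complex of the two partners; C5-C6 is 2.30 Å long (bond order 0.19), O2-C7 is 2.28 Å long (0.19).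

Where is the top? Along the computed path the transition state lies at 37% of the stretch of the path in which the bonds change. As for what that says about its character, judged by how far the bond changes have come, the transition state is early.

How high is it? The path's own summit amounts to a 19.4 kcal/mol barrier in electronic energy above the complex of the two partners at B3LYP-D3(BJ)/def2-SVP in the gas phase. A second treatment of the energy on the same geometry yields a 20.5 kcal/mol barrier in electronic energy above the complex of the two partners at ωB97M-V/def2-TZVP//B3LYP-D3(BJ)/def2-SVP in the gas phase.

When does each new bond pass the middle of its change? For the carbon-carbon contact, C5-C6 is half changed at 49% of the stretch of the path in which the bonds change. For the oxygen-carbon contact, O2-C7 is half changed at 57% of that stretch.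

What remains is the product end. There the thing to inspect is whether the two contacts have reached the lengths of ordinary ring bonds, and where the energy stands relative to the starting complex. Close to the end of the computed path, 98% into the stretch of the path in which the bonds change, the electronic energy at B3LYP-D3(BJ)/def2-SVP in the gas phase stands at 23.0 kcal/mol below the complex of the two partners; C5-C6 is 1.59 Å long (bond order 0.92), O2-C7 is 1.52 Å long (0.91).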